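On the ketene `O=[C:5]=[CH:2]Br`, C2 carries one bromine atom and one hydrogen atom, and it is joined by a double bond to C5. C5 carries nothing beyond C2 and a doubly bonded oxygen atom; that oxygen atom has no label and stands outside the bond changes of this step. The partner `C1COC([CH:4]=[O:7])O1` is an aldehyde. Its C4 carries one hydrogen atom, a double bond to O7, and a ring carbon atom that bears one hydrogen atom and two oxygen atoms. That substituent is a cyclic acetal. Its ring is five-membered, with two oxygen atoms and three carbon atoms, and two methylene groups link the oxygen atoms. Of the four reacting atoms, then, C2 bears a halogen directly, C4 bears the acetal carbon, and O7 carries nothing beyond C4. The reaction runs `O=[C:5]=[CH:2]Br.C1COC([CH:4]=[O:7])O1>>O=[C:5]1[C@H:2](Br)[C@H:4](C2OCCO2)[O:7]1`. As drawn, from left to right, this step is a [2+2] cycloaddition of a ketene with a carbonyl compound to a beta-lactone.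

Two bonds form in this step. C2-C4 is a new bond between the bromine-bearing carbon of the ketene and the aldehyde carbon. C5-O7 is a new bond between the carbonyl carbon of the ketene and the aldehyde oxygen. C2-C5 drops to a single bond, and C4-O7 drops to a single bond. The product `O=[C:5]1[O:7][C@@H:4](C2OCCO2)[C@H:2]1Br` has a new four-membered ring beside the five-membered one. Going round the new ring, one meets C2, C4, O7 and C5. In the product, C2 is bonded to bromine, hydrogen, C4 and C5, while C4 is bonded to hydrogen, O7, C2 and the acetal carbon. C5 keeps its doubly bonded oxygen atom and is now bonded to O7 as well. The product is drawn as one stereoisomer, with a configuration given at C2 and at C4. These drawings give connectivity and configuration at the two ends of the step, and the distances and bond orders between those ends lie outside what a drawing can give. The bromine atom stays on C2, and the acetal ring stays on C4, from one end of the step to the other.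

At B3LYP-D3(BJ)/def2-SVP in the gas phase: electronic energies, counted from the complex of the two partners; a bond's progress is the share made of its change in Wiberg bond order between the path's two ends. The barrier comes to 19.3 kcal/mol, the reaction energy to -31.3 kcal/mol. The saddle point has C2-C4 at 2.23 Å (bond order 0.30) and C5-O7 at 1.93 Å (bond order 0.32). On the mean the two forming bonds have come 30% of their way at the saddle point; the 342 steps of its class computed alike show a median of 34%, eight of ten between 29% and 41%: this step lies at the lower edge of that span, within a point of its end. Halved at the median of their reaction energies, -30.7 kcal/mol, these steps show a median of 32% at the saddle points of the more downhill half and of 36% in the other half: 4 points apart, the more downhill half the less far along, but step by step the tie is weak (a correlation of +0.33 between reaction energy and progress; under +0.50): in this class the two halves do not part clearly; this step is of the more downhill half. Taken class by class, 87 classes computed alike: the classes' saddle points lie at a median of 27% in the third with the most downhill median reaction energies (-107.9 kcal/mol to -31.5 kcal/mol), 39% in the middle third, 51% in the third at the uphill end (-9.5 kcal/mol to +39.7 kcal/mol); this step's class, at -30.7 kcal/mol, belongs to the middle third; for related steps textbooks know this direction, the more downhill the earlier the saddle point, as the Hammond postulate. In this step's class the bonds have come within 7 points of the class's median in eight of ten or more of the steps: so much to allow for on a next step of the class.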